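`C[C@H:9]1[CH:1]=[C:2](F)[CH2:8][S:3]1(=O)=O`

How high is the barrier of this step, and how far does the number differ from one level of theory to the next?

Let us begin with the bonds: C9-S3 and C8-S3 have to break. Both belong to the five-membered ring of `C[C@H:9]1[CH:1]=[C:2](F)[CH2:8][S:3]1(=O)=O`, which runs from S3 through C9, C1 and C2 to C8 and back to S3. C9 carries the methyl group, C2 carries the fluorine, C8 is a methylene carbon, and S3 carries two oxygens. The bonding among the carbons has to change as well: C9-C1 rises to a double bond, C2-C8 rises to a double bond, and C1-C2 drops to a single bond. With its labels, the whole reaction reads `C[C@H:9]1[CH:1]=[C:2](F)[CH2:8][S:3]1(=O)=O>>C/[CH:9]=[CH:1]\[C:2](F)=[CH2:8].O=[S:3]=O`. As drawn, from left to right, this step is a cheletropic loss of sulfur dioxide from a 3-sulfolene to a diene. The four ring carbons leave as `C=C(F)/C=C\C`, and the sulfur leaves with its two oxygens as `O=S=O`.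

All of that can be read from the drawn structures, but they give no energies. Three questions stay open. How high is the saddle point at which these bonds change? What energy separates the products from the reactant? And how far do both answers differ when the level of theory changes while the structures stay as they are?

The saddle point and the minima on both sides were optimised at B3LYP-D3(BJ)/def2-SVP, and the geometries belong to that level. Every other level here is a single point on those geometries.

Unless something else is named, an energy here is an electronic energy at B3LYP-D3(BJ)/def2-SVP in the gas phase, and a barrier is counted from the reactant at its lowest located minimum. The geometry's own level gives a barrier in electronic energy above the reactant at its lowest located minimum at B3LYP-D3(BJ)/def2-SVP in the gas phase that comes to 21.6 kcal/mol. For the reaction as a whole, the calculation has a reaction energy of 5.5 kcal/mol in electronic energy between the separate, relaxed molecules of the two sides at B3LYP-D3(BJ)/def2-SVP in the gas phase.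

Take next B3LYP/6-31G(d), a single point on the same structures. The calculation now brings a barrier in electronic energy above the reactant at its lowest located minimum at B3LYP/6-31G(d)//B3LYP-D3(BJ)/def2-SVP in the gas phase that comes to 24.3 kcal/mol. Going from B3LYP-D3(BJ)/def2-SVP to B3LYP/6-31G(d)//B3LYP-D3(BJ)/def2-SVP, in electronic energy in the gas phase, raises the barrier, counted from the reactant at its lowest located minimum, by 2.7 kcal/mol. For the reaction as a whole, the same single point brings a reaction energy of 1.5 kcal/mol in electronic energy between the separate, relaxed molecules of the two sides at B3LYP/6-31G(d)//B3LYP-D3(BJ)/def2-SVP in the gas phase.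

A further single point uses the same saddle point and the same minima. Here the calculation arrives at a barrier in electronic energy above the reactant at its lowest located minimum at ωB97X-D/def2-TZVP//B3LYP-D3(BJ)/def2-SVP in the gas phase that comes to 36.0 kcal/mol. For the reaction as a whole, it arrives at a reaction energy of 15.4 kcal/mol in electronic energy between the separate, relaxed molecules of the two sides at ωB97X-D/def2-TZVP//B3LYP-D3(BJ)/def2-SVP in the gas phase. Going from B3LYP-D3(BJ)/def2-SVP to ωB97X-D/def2-TZVP//B3LYP-D3(BJ)/def2-SVP, in electronic energy in the gas phase, raises the barrier, counted from the reactant at its lowest located minimum, by 14.4 kcal/mol.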